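`[CH2:8]=[NH+:3][CH2-:5].CO[C:6](C)=[CH2:9]`

Right, what have I got? C6 carries a methoxy group and a methyl group. Its double bond runs to C9, a bare methylene end with nothing else on it. In the other partner, N3 stands in the middle. It carries one hydrogen and a formal positive charge. On one side it has C8, a methylene end joined to it by a double bond. On the other side it has C5, a carbon with two hydrogens and a formal negative charge. I write the step down before going on: `[CH2:8]=[NH+:3][CH2-:5].CO[C:6](C)=[CH2:9]>>CO[C@:6]1(C)[CH2:5][NH:3][CH2:8][CH2:9]1`.

Now I read the drawing. Two bonds form: C8-C9 and C5-C6. C8-N3 drops to a single bond. C9-C6 drops to a single bond. The product has a ring of five atoms, and I walk round it: C6, C5, N3, C8, C9, back to C6. C6 is now bonded to C5, C9, the methoxy oxygen and the methyl carbon. N3 is neutral in the product and keeps its hydrogen. The two formal charges are gone.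

The step drawn here, read from left to right, is a 1,3-dipolar cycloaddition of an azomethine ylide to an alkene.

That settles the bookkeeping. The rest needs numbers, and I fix the ground rules now. Here the level is B3LYP-D3(BJ)/def2-SVP in the gas phase, energies are told in electronic energy and a barrier is measured from the complex of the two partners, save where something else is named. The charges are IAO charges and the bond orders are of Wiberg's kind, in the IAO basis. Along the path the bonds change in one stage. At the transition state the reacting atoms form a ring of five atoms, and the shape is exo. Endo and exo go by the alkene's methyl group here, and not by its ether group.

Where does the transition state lie? 38% of the stretch of the path in which the bonds change lies before the transition state. I look at the pairs C8 with C9 and C5 with C6. Once 38% of the stretch of the path in which the bonds change lies behind, the electronic energy at B3LYP-D3(BJ)/def2-SVP in the gas phase has come to 10.5 kcal/mol above the complex of the two partners; C8-C9 measures 2.43 Å (bond order 0.27), C5-C6 measures 2.51 Å (0.24). How high is the transition state? The calculation gives a barrier of 10.5 kcal/mol in electronic energy above the complex of the two partners at B3LYP-D3(BJ)/def2-SVP in the gas phase. Beside it stands a barrier of 10.2 kcal/mol in electronic energy above the complex of the two partners at ωB97M-V/def2-TZVP//B3LYP-D3(BJ)/def2-SVP in the gas phase. How far have the two forming bonds come at the transition state? At the transition state the two forming bonds stand, on average, at 26% of their change in bond order; under 40% counts as early and over 60% as late, so it is early; the per cent of the stretch measures something else, the place on the way.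

I move on and look at C8-C9 and C5-C6 once more. Once 97% of the stretch of the path in which the bonds change lies behind, the electronic energy at B3LYP-D3(BJ)/def2-SVP in the gas phase has come to 41.5 kcal/mol below the complex of the two partners; C8-C9 measures 1.67 Å (bond order 0.95), C5-C6 measures 1.78 Å (0.87). From the point at 97% of that stretch the energy has 13.3 kcal/mol yet to fall to the minimum at the product end of the path. For the whole step I note a -54.8 kcal/mol reaction energy in electronic energy between the minima at the two ends of the path at B3LYP-D3(BJ)/def2-SVP in the gas phase. On the same geometries the more reliable ωB97M-V/def2-TZVP gives this step a reaction energy of -65.0 kcal/mol.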